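`Clc1cccc([C:8]#[N+:5][O-:6])c1.CO[C:4]#[CH:7]`

The question: when the nitrile oxide `[O-:6][N+:5]#[C:8]c1cccc(Cl)c1` adds across four terminal alkynes that differ only in the group on C4, how high is each barrier, and which other quantity changes from member to member along with it?

Start with the groups on the reacting atoms. In the nitrile oxide, C8 carries a phenyl ring with chlorine in the meta position and is triply bonded to N5, which bears a formal positive charge; O6, on N5, bears a formal negative charge. In each alkyne, C7 is the terminal carbon with its hydrogen, and C4, across the triple bond from it, holds the group that varies. The methoxy member shows the whole change: `Clc1cccc([C:8]#[N+:5][O-:6])c1.CO[C:4]#[CH:7]>>CO[c:4]1[o:6][n:5][c:8](-c2cccc(Cl)c2)[cH:7]1`. Two bonds form, C8-C7 and O6-C4, and the reacting atoms form a ring of five atoms at the transition state. In the product, C7 keeps its hydrogen, C8 keeps the aryl ring, and C4 keeps its group while bonding to O6.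

The partners are `[CH:7]#[C:4]OC` for the methoxy member, `[CH:7]#[C:4]C` for the methyl member, `[CH:7]#[C:4]COC` for the methoxymethyl member and `[CH:7]#[C:4]OCC` for the ethoxy member. As drawn, they fall into two groups. The methoxy and ethoxy groups bind C4 through oxygen, and their alkyl parts differ by one carbon beyond that oxygen. The methyl and methoxymethyl groups bind C4 through carbon, and the methoxymethyl group has a methylene between its oxygen and C4.

From these structures the forecaster argued that the ranking would turn on how each group polarizes the triple bond. The forecaster pictured C8 as the electron-poor end of the nitrile oxide and O6 as its electron-rich end. The forecaster reasoned that an oxygen directly on C4 would push electron density onto C7 and would leave C4 electron-poor, matching the pairing of C7 with C8 and of C4 with O6. It reasoned that such a group would also raise the energy of the filled orbital of the alkyne, and that both effects should lower the barrier. The forecaster judged that the methoxy and ethoxy members would sit clearly below the other two. Ethoxy was expected to lie just below methoxy as the marginally stronger donor. The alkynes with carbon on C4 were expected to be less polarized and to face higher barriers. The forecaster thought that methyl would be a weak donor, and that the oxygen of the methoxymethyl group would withdraw inductively. That should place the methoxymethyl member just above the methyl member.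

Now the energies: here the level is ωB97M-V/def2-TZVP//B3LYP-D3(BJ)/def2-SVP in the gas phase, energies are told in electronic energy and a barrier is measured from the separated molecules, save where something else is named. The blind forecast that the barriers would rise in the order the ethoxy member, the methoxy member, the methyl member and the methoxymethyl member does not hold: in rising order of the barrier in electronic energy above the separated molecules at ωB97M-V/def2-TZVP//B3LYP-D3(BJ)/def2-SVP in the gas phase: the methoxymethyl member, 12.9 kcal/mol, and the ethoxy member, 13.1 kcal/mol, and the methoxy member, 13.4 kcal/mol, about the same; the methyl member, 14.6 kcal/mol. The four barriers span a range of 1.7 kcal/mol between the lowest and the highest value of the barrier in electronic energy above the separated molecules at ωB97M-V/def2-TZVP//B3LYP-D3(BJ)/def2-SVP in the gas phase in the series. The method used for the geometries has a range of 3.2 kcal/mol between the lowest and the highest value of the barrier in electronic energy above the separated molecules at B3LYP-D3(BJ)/def2-SVP in the gas phase in the series.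

Which other quantity changes from member to member? Take the energy of the whole reaction. In rising order of the reaction energy in electronic energy between the separate, relaxed molecules of the two sides at ωB97M-V/def2-TZVP//B3LYP-D3(BJ)/def2-SVP in the gas phase: the methoxy member, -95.5 kcal/mol, and the ethoxy member, -95.0 kcal/mol, about the same; the methoxymethyl member, -86.7 kcal/mol, and the methyl member, -86.1 kcal/mol, about the same.

Next come the transition states themselves. Bond orders are Wiberg bond orders in the IAO basis and charges are IAO charges, at B3LYP-D3(BJ)/def2-SVP. The transition state is early in all four members. Consider the bond between C8 and C7: in rising order of the length of C8-C7 at the transition state: the ethoxy member, 2.14 Å, and the methoxy member, 2.16 Å, about the same; the methoxymethyl member, 2.21 Å, and the methyl member, 2.21 Å, about the same. Then the bond between O6 and C4: in rising order of the length of O6-C4 at the transition state: the methoxymethyl member, 2.38 Å; the methyl member, 2.42 Å; the methoxy member, 2.71 Å; the ethoxy member, 2.79 Å.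

The charges at the reacting atoms remain, beginning with the carbon that holds the varying group: in rising order of the charge on C4 at the transition state: the methoxymethyl member, 0.00 e; the methyl member, 0.03 e; the ethoxy member, 0.20 e, and the methoxy member, 0.20 e, about the same. Across the triple bond from it, in rising order of the charge on C7 at the transition state: the ethoxy member, -0.34 e, and the methoxy member, -0.33 e, about the same; the methyl member, -0.26 e, and the methoxymethyl member, -0.25 e, about the same. At the oxygen of the nitrile oxide, in rising order of the charge on O6 at the transition state: the ethoxy member, -0.38 e, and the methoxy member, -0.37 e, about the same; the methyl member, -0.32 e, and the methoxymethyl member, -0.31 e, about the same. The carbon bearing the aryl ring has a charge of 0.04 e on C8 at the transition state of the methoxy member and a charge of 0.03 e on C8 at the transition state of the methyl member. Beside these stand a charge of 0.04 e on C8 at the transition state of the methoxymethyl member and a charge of 0.05 e on C8 at the transition state of the ethoxy member.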